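What happens to the bonds in this step, and how far does its computed barrier depend on the kind of calculation?

Start with the groups that sit on and next to the reacting atoms, which you can read straight from the drawing: `C[C:5](=O)[C@:1]1(C)[CH:8]=[CH:9][C:7](c2ccco2)=[CH:4]1>>C[C:5](=O)[C@H:8]1[C:1](C)=[CH:4][C:7](c2ccco2)=[CH:9]1`. The step drawn here, read from left to right, is a [1,5]-sigmatropic shift of an acyl group around a cyclopentadiene ring.

The reactant is a cyclopentadiene whose five-membered carbon ring is made of C1, C8, C9, C7 and C4. C1 is its one saturated ring carbon, and it bears two groups: a methyl group and an acetyl group, whose carbonyl carbon is C5. C1 has no hydrogen. Its neighbours in the ring are C8 and C4, each bearing one hydrogen. C8 is double-bonded to C9, which also bears one hydrogen, and C4 is double-bonded to C7. C7 carries the remaining substituent of the ring, a furan ring joined through the carbon next to its oxygen. None of the bonds of that furan ring changes in this step.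

Now the bonds. The acetyl group leaves C1 for its ring neighbour C8: C5-C1 breaks and C5-C8 forms. Both ring double bonds shift as well. C8-C9 drops to a single bond, and so does C7-C4. C1-C4 rises to a double bond, and so does C9-C7. The methyl group stays on C1, the furan ring stays on C7, and every hydrogen stays on its carbon.

The product is an isomer of the reactant and again a cyclopentadiene. What is new in it is a saturated ring carbon at C8, bearing the acetyl group and its hydrogen, and a double bond at C1, which keeps its methyl group.

Counted from the reactant at its lowest located minimum: electronic energies, gas phase, geometries from B3LYP-D3(BJ)/def2-SVP throughout.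

19.4 kcal/mol at B3LYP-D3(BJ)/def2-SVP, 19.8 kcal/mol at B3LYP-D3(BJ)/def2-TZVP: this step's barrier moves by +0.4 kcal/mol between the two.

In its class, 60 steps computed alike, the same change comes to +0.3 kcal/mol in the median and to between -0.4 kcal/mol and +1.1 kcal/mol in eight of ten: this step lies inside that span.

A small median move, +0.3 kcal/mol: on a next step of this class computed alike allow for 0.8 kcal/mol around the barrier at B3LYP-D3(BJ)/def2-SVP with the median added: so near the sum came to the barrier at B3LYP-D3(BJ)/def2-TZVP in eight of ten or more of these steps.

This step's own sum, 19.7 kcal/mol, misses its barrier at B3LYP-D3(BJ)/def2-TZVP by 0.1 kcal/mol: within the allowance.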